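The problem concerns the rearrangement `N[NH:2][C@@:3]1(O)[C:6](=O)[C@@H:5]1O>>N[NH:2][C:6](=O)/[C:3](O)=[CH:5]/O`, in which the three-membered ring of `N[NH:2][C@@:3]1(O)[C:6](=O)[C@@H:5]1O` opens to the open-chain product `N[NH:2][C:6](=O)/[C:3](O)=[CH:5]/O`. How high is the barrier, and which of the two breaking bonds, N2-C3 or C6-C5, is further along at the transition state? The convention for the answer: unless something else is named, an energy here is an electronic energy at B3LYP-D3/TZVP in the gas phase, and a barrier is counted from the reactant as the data set optimised it on its own. Bond orders and charges are ours, at B3LYP-D3(BJ)/def2-SVP on the geometries of the RGD1 data set; the energies are that set's own, at B3LYP-D3/TZVP; the set assigned the saddle point to this reaction with a trained classifier, and it reports no path followed from it at a DFT level. The data set lists this step in the opposite direction: the side told here as the reactant is the one that it lists as the product, and the barrier told here is counted from the data set's own energies of the saddle point and of that side.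

The solution begins with the drawn structures. In the reactant C3, C5 and C6 make up a three-membered ring. C6 is the carbonyl carbon, C3 carries a hydroxyl group and the hydrazino nitrogen N2, and C5 carries a hydroxyl group and a hydrogen. In the product N2 is bonded to C6, and C3 and C5 are joined by a double bond, each with its hydroxyl group. Four bonds therefore have to be considered. N2-C3 breaks. N2-C6 forms. C6-C5 breaks, which opens the ring. C3-C5 rises to a double bond. The reacting atoms N2, C3, C5 and C6 form a ring of four atoms at the transition state.

What would one expect from the structures alone? The forecaster reasoned that N2 could attack the carbonyl carbon from close by with little reorganisation. It reasoned that the hydroxyl group on C3 should support positive character at that carbon as the nitrogen leaves. The forecaster pictured a nitrogen bridging the two carbons almost evenly, and it expected the breaking nitrogen-carbon contact to be slightly the shorter of the two. The forecaster argued that shifting a heteroatom through a bridged arrangement should cost electronic reorganisation even when the ring opens, so it expected a barrier of middling height.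

The geometry of the saddle point comes next. The calculation gives lengths of 1.62 Å for C6-C5 and 2.07 Å for N2-C3 and 1.47 Å for N2-C6 at the transition state. On the breaking nitrogen-carbon bond: the forecast of 1.92 Å for N2-C3 was 0.15 Å too short, which counts as a hit. On the forming one: the forecast of 1.98 Å for N2-C6 was 0.51 Å too long.

How far has each bond changed? Here a definition is needed: the charges are IAO charges and the bond orders are of Wiberg's kind, in the IAO basis, at B3LYP-D3(BJ)/def2-SVP on the data set's geometries. The calculation gives a bond order of 0.29 for N2-C3 at the transition state and a bond order of 0.84 for N2-C6. For the ring bond it gives a bond order of 0.74 for C6-C5, and for the future double bond a bond order of 0.99 for C3-C5. Expressed as shares of the change between reactant and product, N2-C3 stands at 72% of its change in bond order, and N2-C6 stands at 69% of its change in bond order. For the ring bond, C6-C5 stands at 20% of its change in bond order. This answers the second question of the problem: at the transition state, C6-C5 is less advanced than N2-C3. For the two bonds to nitrogen, N2-C3 and N2-C6 are about equally far along at the transition state. The charges at the migrating centre and its two carbon partners complete the picture: the calculation gives a charge of -0.26 e on N2 at the transition state, a charge of 0.27 e on C3 and a charge of 0.33 e on C6.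

The energies remain. For the climb the calculation gives a barrier in electronic energy at B3LYP-D3/TZVP in the gas phase (above the reactant as the data set optimised it on its own) that comes to 46.9 kcal/mol. On the height of the barrier: the blind forecast of 28.0 kcal/mol for the barrier in electronic energy at B3LYP-D3/TZVP in the gas phase (above the reactant as the data set optimised it on its own) was 18.9 kcal/mol too low. For the balance of the two sides the calculation gives a reaction energy in electronic energy at B3LYP-D3/TZVP in the gas phase (between the molecules of the two sides, each as the data set optimised it on its own) that comes to -53.9 kcal/mol. The way back faces a reverse barrier of 100.8 kcal/mol in electronic energy at B3LYP-D3/TZVP in the gas phase (above the product as the data set optimised it on its own).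

The answer: a barrier of 46.9 kcal/mol in electronic energy at B3LYP-D3/TZVP in the gas phase (above the reactant as the data set optimised it on its own); N2-C3 further along than C6-C5 at the transition state.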